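What happens to the bonds of this four-membered ring, and how high is the barrier?

The bonds to make and break can be read between the labelled atoms of `N#C[C@@H:5]1[C:6](=O)[CH:4]=[C:7]1c1ccccc1>>N#C/[CH:5]=[C:7](/c1ccccc1)[CH:4]=[C:6]=O`. As drawn, from left to right, this step is an electrocyclic ring opening of a cyclobutenone to a vinylketene.

Take the left-hand structure. Its ring holds four carbon atoms, in the sequence C5, C6, C4, C7 and back to C5. C6 is the carbonyl carbon, with its oxygen outside the ring. C4 bears one hydrogen and is joined to C7 by the ring's double bond. C7 bears the phenyl group and no hydrogen. C5 is the saturated ring atom: it bears one hydrogen and the cyano group, it is drawn with a defined configuration, and it stands between C6 and C7.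

Now the changes. The one bond that breaks is C6-C5, the ring bond joining the carbonyl carbon to the carbon with the cyano group. Its loss opens the ring, and no bond forms between atoms that were unconnected. The other three changes are changes of order along the bonds that remain. C6-C4 rises to a double bond. C7-C5 rises to a double bond. C4-C7 drops to a single bond. The phenyl group and the cyano group stay as drawn, and C6 keeps its oxygen.

On the right stands an open chain. C6 now bears two double bonds, one to C4 and one to its oxygen, and this is the ketene unit. C5 is no longer a stereocentre: the drawing places its cyano group on the same side of the new double bond to C7 as C4, with the phenyl group on the opposite side.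

In this class one molecule passes through the saddle point; level, geometries and harmonic frequencies: B3LYP-D3(BJ)/def2-SVP; an ideal gas, 298.15 K, 1 atm; barriers count from the minimum at the reactant end of the path. The Gibbs free energy of activation is the electronic barrier plus the changes in zero-point energy and thermal enthalpy, plus the entropy term, which is minus the temperature times the change in entropy. In electronic energy 21.1 kcal/mol, in free energy 19.8 kcal/mol: this reaction's correction comes to -1.3 kcal/mol. 96 reactions of the class are counted: their median correction is -1.4 kcal/mol, and four of five run from -2.0 kcal/mol to -1.0 kcal/mol; here it lies inside that range. Taking 1.4 kcal/mol off the electronic barrier of each of these reactions gave the one in free energy to within 0.6 kcal/mol in at least four cases in five: the margin to keep. 21.1 kcal/mol less 1.4 kcal/mol leaves 19.7 kcal/mol; computed: 19.8 kcal/mol; the gap, 0.1 kcal/mol, lies inside the margin.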